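`C/[C:3](c1ccc([N+](=O)[O-])cc1)=[S+:1]\[O-:8].CC(=O)[C:9]#[CH:5]`

A ring of five atoms, C3, S1, O8, C9 and C5, carries every bond change of this reaction. Three of these atoms come from the sulfine `C/[C:3](c1ccc([N+](=O)[O-])cc1)=[S+:1]\[O-:8]`, and two come from the alkyne `CC(=O)[C:9]#[CH:5]`. In the sulfine, C3 is double-bonded to S1, which bears a formal positive charge, and S1 is singly bonded to O8, which bears a formal negative charge. The three atoms form a chain with carbon at one end, oxygen at the other and sulfur in the middle. C3 also carries a methyl group and a para-nitrophenyl group; as drawn, the aryl group stands trans to O8 across the carbon-sulfur double bond, and the methyl group stands cis to it. In the alkyne, C5 and C9 are the two carbons of the triple bond. C5 is the terminal carbon and bears one hydrogen, while C9 bears an acetyl group, attached through its carbonyl carbon.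

In the same step, C3-C5 forms between the carbon end of the chain and the terminal alkyne carbon, and O8-C9 forms between the oxygen end and the acetyl-bearing carbon. C3-S1 drops to a single bond, and C5-C9 drops to a double bond. S1 and O8 stay joined, and neither carries a formal charge in the drawn product.

That product, `CC(=O)[C:9]1=[CH:5][C@@:3](C)(c2ccc([N+](=O)[O-])cc2)[S:1][O:8]1`, has a five-membered ring that runs O8, S1, C3, C5, C9 and back to O8. C3 is now a stereocentre with four single bonds: to the methyl group, the para-nitrophenyl group, S1 and C5. C5 keeps its hydrogen and is double-bonded to C9. C9 holds the acetyl group, which stays outside the ring, and is also bonded to O8.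

This reaction's class has a card, which rests on 43 reactions of our own computing; each is, as drawn, a 1,3-dipolar cycloaddition of a sulfine (a thiocarbonyl oxide) to an alkyne, and has a path that joins its two ends; all of them are computed here along the path that bonds the substituted carbon of the alkyne to the oxygen end of the dipole, and vary in the group trans to the oxygen on the thiocarbonyl S-oxide's methyl-bearing carbon and in the group on the triple bond. The level is ωB97M-V/def2-TZVP//B3LYP-D3(BJ)/def2-SVP in the gas phase, the energies are electronic, and a barrier counts from the separated molecules. From 18.5 kcal/mol to 23.8 kcal/mol run the middle eight tenths of the card's barriers; the median of all is 21.2 kcal/mol. With each member left out in turn, the median of the others misses its barrier by 1.7 kcal/mol on the mean and comes within two kcal/mol for 60% of them. Made without this reaction, the estimate is 21.3 kcal/mol. The barrier from the calculation itself is 18.4 kcal/mol. This barrier lies at the lower edge of the span in which eight of ten of the card's barriers lie. The estimate missed by 2.9 kcal/mol, too high; that is larger than the card's mean error of 1.7 kcal/mol. At the saddle point, for C3-C5 eight of ten of the card's reactions have 2.06 Å to 2.26 Å, the card estimates 2.13 Å, and the calculation gives 2.09 Å; for O8-C9 eight of ten of the card's reactions have 2.08 Å to 2.44 Å, the card estimates 2.28 Å, and the calculation gives 2.28 Å. By how far its bonds have changed, this is an early transition state.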